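The ethoxy member: `CCO/[CH:5]=[CH:1]/[CH2:6][B:3](Cl)Cl>>CCO[C@@H:5]([CH:1]=[CH2:6])[B:3](Cl)Cl`. The cyanomethyl member: `N#CC/[CH:5]=[CH:1]/[CH2:6][B:3](Cl)Cl>>N#CC[C@H:5]([CH:1]=[CH2:6])[B:3](Cl)Cl`. Each of the two reactions drawn here, read from left to right, is a 1,3-borotropic shift of an allylboron compound.

Same in both: an allyl chain of C5, C1 and C6 with a boron atom, B3, that carries two chlorine atoms. In each reactant B3 is bonded to the methylene carbon C6, and a double bond joins C5 to C1. In the same step, B3-C5 forms and B3-C6 breaks, while C1-C5 drops to a single bond and C6-C1 rises to a double bond. One group is changed, and it stands directly on C5, the atom that receives the new bond to boron: the ethoxy member has its oxygen bonded to C5, and the cyanomethyl member has a methylene carbon there, which carries the cyano group. Each product has B3 on C5, now a stereocentre bearing hydrogen, boron, the changed group and a terminal vinyl group made of C1 and C6.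

No structure is optimised anew for either level: the geometries are those of B3LYP-D3(BJ)/def2-SVP; the numbers compared are electronic energies in the gas phase; at 1.0 kcal/mol or less a gap counts as too close to call; both members' barriers are counted from the reactant at its lowest located minimum. The barriers at B3LYP/def2-SVP are 31.9 kcal/mol for the ethoxy member and 27.1 kcal/mol for the cyanomethyl member: the two lie 4.8 kcal/mol apart, and the cyanomethyl member has the lower barrier. At B3LYP-D3(BJ)/def2-SVP the calculation gives 28.6 kcal/mol for the ethoxy member and 24.7 kcal/mol for the cyanomethyl member, a gap of 3.9 kcal/mol with the cyanomethyl member as the lower. The ethoxy member's barrier moves by -3.3 kcal/mol from B3LYP/def2-SVP to B3LYP-D3(BJ)/def2-SVP, the cyanomethyl member's by -2.4 kcal/mol; taken as the cyanomethyl member's barrier less the ethoxy member's, the gap is -4.8 kcal/mol at B3LYP/def2-SVP and -3.9 kcal/mol at B3LYP-D3(BJ)/def2-SVP, a move of 0.9 kcal/mol. Across 130 counted pairs of 95 reactions in this class, a gap moves by 0.6 kcal/mol in the median where a barrier moves by 2.5 kcal/mol (sizes alone), and by 1.1 kcal/mol or less in eight pairs of ten; of the 90 pairs whose gap is called at B3LYP/def2-SVP, the order at B3LYP-D3(BJ)/def2-SVP is the same in 83, the reverse in none and too close to call in 7; this pair is one of those counted. If a further pair of this class is in question, what the gap is at B3LYP/def2-SVP serves as the estimate at B3LYP-D3(BJ)/def2-SVP, and eight of ten stay within 1.1 kcal/mol of that; the barriers themselves move at least twice as far: 2.5 kcal/mol in the median against 0.6 kcal/mol; how true either level is lies outside these numbers. This pair's own move of the gap, 0.9 kcal/mol, lies within the 1.1 kcal/mol that covers eight cases of ten; the order of the two holds, with the cyanomethyl member the lower at B3LYP/def2-SVP as at B3LYP-D3(BJ)/def2-SVP.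

How often such an estimate holds was counted on some computed cases of the class; for further cases it may hold less often.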